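Which groups sit on the reacting atoms of this step, `[BH3-:8][NH3+:3].FC(F)(F)[C:5](c1ccco1)=[O:9]>>[BH2:8][NH2:3].FC(F)(F)[C@@H:5](c1ccco1)[OH:9]`?

The step drawn here, read from left to right, is a transfer of two hydrogens from an amine borane to a carbonyl group.

What does the carbonyl carbon carry? C5 bears the trifluoromethyl group and a furan ring, joined through the ring carbon next to the ring oxygen, and O9 is its carbonyl oxygen. The furan ring has five members, one of them oxygen.

What carries the two hydrogens on the other side? B8 and N3 are bonded to each other. B8 has a formal negative charge and three hydrogens, H8 among them; N3 has a formal positive charge and three hydrogens, H3 among them.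

Which bonds change? B8-H8 breaks and H8-C5 forms: H8 passes from B8 to C5. H3-N3 breaks and H3-O9 forms: H3 passes from N3 to O9. C5-O9 drops to a single bond.

What comes out? One product is an alcohol, in which C5 carries the former H8, O9 with the former H3 on it, the trifluoromethyl group and the furan ring; C5 is a stereocentre, drawn as one enantiomer. The other product is neutral, with two hydrogens on B8 and two on N3.

No structure was relaxed in a solvent model: each such model acts on the gas-phase geometries as they are; every barrier is taken from the separated molecules; every barrier here is an electronic energy at B3LYP-D3(BJ)/def2-SVP.

For this step the calculation gives a barrier of 6.1 kcal/mol in a conductor-like polarizable continuum model of acetonitrile and of 7.6 kcal/mol in the SMD (solvation model based on density) continuum model of acetonitrile: the change of model shifts the barrier by +1.5 kcal/mol.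

In the class as counted, 292 steps, the median shift of the barrier is +1.4 kcal/mol; eight of ten lie between +1.1 kcal/mol and +1.6 kcal/mol; this step is one of the counted; it lies within that span.

With a further step of the class in view, add 1.4 kcal/mol to its barrier in the conductor-like model of acetonitrile to estimate the one in the SMD model of acetonitrile, plus or minus 0.3 kcal/mol, the farthest that the span runs from its median; the margin takes up the spread of the shift: how near a continuum model comes to a real solvent is another matter.

Carried out on this step, the rule gives 6.1 kcal/mol plus 1.4 kcal/mol, that is 7.5 kcal/mol; the barrier computed in the SMD model of acetonitrile is 7.6 kcal/mol; the two lie 0.1 kcal/mol apart, inside the margin; had nothing been added, 1.5 kcal/mol would lie between the two.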